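`C[C@@H:2]1[O:1][CH:5]=[N:8][CH2:7]1`

At the saddle point the reacting atoms form a ring of five: O1, C2, C7, N8 and C5. They are also the atoms that the reactant `C[C@@H:2]1[O:1][CH:5]=[N:8][CH2:7]1` joins in its drawn structure, with a methyl group on C2.

What has to happen for this molecule to fall into `C[CH:2]=[O:1]` and `[CH-:5]=[N+:8]=[CH2:7]`? C5-O1 breaks and C2-C7 breaks. C2-O1 rises to a double bond, which leaves O1 and C2 as the carbonyl group of one fragment. C7-N8 rises to a double bond, and C5, N8 and C7 leave as the other fragment, drawn with a positive formal charge on N8 and a negative one on C5. The whole step is `C[C@@H:2]1[O:1][CH:5]=[N:8][CH2:7]1>>C[CH:2]=[O:1].[N+:8](=[CH-:5])=[CH2:7]`.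

Where do the structures come from? The saddle point and the minima on both sides of it were optimised at B3LYP-D3(BJ)/def2-SVP; every other level is a single point on those geometries. As a convention for what comes next, energies are given in electronic energy at B3LYP-D3(BJ)/def2-SVP in the gas phase, unless something else is named, and a barrier is counted from the minimum at the reactant end of the path.

How high is the climb at the level of the geometries? The calculation gives a barrier of 71.2 kcal/mol in electronic energy above the minimum at the reactant end of the path at B3LYP-D3(BJ)/def2-SVP in the gas phase.

What does the same functional give when its dispersion term is left out? The calculation gives a barrier of 71.7 kcal/mol in electronic energy above the minimum at the reactant end of the path at B3LYP/def2-SVP//B3LYP-D3(BJ)/def2-SVP in the gas phase.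

What does the other functional, with its own basis set, give? Here the calculation gives a barrier of 78.9 kcal/mol in electronic energy above the minimum at the reactant end of the path at ωB97M-V/def2-TZVP//B3LYP-D3(BJ)/def2-SVP in the gas phase.

What separates the two ends of the path? At the level of the geometries the calculation gives a reaction energy of 57.2 kcal/mol in electronic energy between the minima at the two ends of the path at B3LYP-D3(BJ)/def2-SVP in the gas phase. The second level yields a reaction energy of 55.8 kcal/mol in electronic energy between the minima at the two ends of the path at B3LYP/def2-SVP//B3LYP-D3(BJ)/def2-SVP in the gas phase. The third yields a reaction energy of 64.2 kcal/mol in electronic energy between the minima at the two ends of the path at ωB97M-V/def2-TZVP//B3LYP-D3(BJ)/def2-SVP in the gas phase.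

How far does the barrier move when the level changes? By the calculation, going from B3LYP-D3(BJ)/def2-SVP to B3LYP/def2-SVP//B3LYP-D3(BJ)/def2-SVP, in electronic energy in the gas phase, moves the barrier, counted from the minimum at the reactant end of the path, by 0.5 kcal/mol, which counts as about the same. For the other functional, going from B3LYP-D3(BJ)/def2-SVP to ωB97M-V/def2-TZVP//B3LYP-D3(BJ)/def2-SVP, in electronic energy in the gas phase, raises the barrier, counted from the minimum at the reactant end of the path, by 7.7 kcal/mol.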